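Question: for the rearrangement `[H]/[N:4]=[C:8](\N)C[C:1](=O)[NH:9]N>>N[C:8]1([NH:4][NH:9]N)C[C:1]1=O`, how high is the barrier, and how much does that number move when the level of theory is changed while the geometries stay as they are?

Answer. Start with the groups around the reacting atoms in `[H]/[N:4]=[C:8](\N)C[C:1](=O)[NH:9]N`. C8 is an amidine carbon: it carries the imine nitrogen N4, which bears one hydrogen, an amino group, and a methylene group. That methylene group links C8 to the carbonyl carbon C1. C1 in turn holds the hydrazide nitrogen N9, and N9 bears a hydrogen and a terminal amino group. In the product `N[C:8]1([NH:4][NH:9]N)C[C:1]1=O`, C8, the methylene carbon and C1 make up a three-membered ring that keeps the carbonyl oxygen on C1, and N9 now hangs on N4 as the middle of a chain of three nitrogen atoms.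

Reading one structure against the other gives the bond changes. C1-C8 forms, which closes the small ring. N9-N4 forms. N9-C1 breaks, so the hydrazine unit leaves the carbonyl carbon and ends on the former imine nitrogen. C8-N4 drops to a single bond. At the saddle point the reacting atoms C1, C8, N4 and N9 form a ring of four atoms.

Two things are open. How high is the climb to this four-membered arrangement? Where does the product lie relative to the reactant?

The convention comes next: the level is B3LYP-D3(BJ)/def2-SVP in the gas phase and the energies are given in electronic energy, unless something else is named; a barrier is counted from the minimum at the reactant end of the path. At the geometry's own level the calculation gives a barrier of 117.5 kcal/mol in electronic energy above the minimum at the reactant end of the path at B3LYP-D3(BJ)/def2-SVP in the gas phase. For the product side it gives a reaction energy of 84.6 kcal/mol in electronic energy between the minima at the two ends of the path at B3LYP-D3(BJ)/def2-SVP in the gas phase.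

Now the other levels, functional by functional. With the dispersion term taken out, the calculation gives a reaction energy of 83.1 kcal/mol in electronic energy between the minima at the two ends of the path at B3LYP/def2-SVP//B3LYP-D3(BJ)/def2-SVP in the gas phase. For the climb, going from B3LYP-D3(BJ)/def2-SVP to B3LYP/def2-SVP//B3LYP-D3(BJ)/def2-SVP, in electronic energy in the gas phase, moves the barrier, counted from the minimum at the reactant end of the path, by 0.5 kcal/mol, which counts as about the same. The next functional yields a reaction energy of 81.1 kcal/mol in electronic energy between the minima at the two ends of the path at M06-2X/def2-TZVP//B3LYP-D3(BJ)/def2-SVP in the gas phase, and going from B3LYP-D3(BJ)/def2-SVP to M06-2X/def2-TZVP//B3LYP-D3(BJ)/def2-SVP, in electronic energy in the gas phase, moves the barrier, counted from the minimum at the reactant end of the path, by 0.9 kcal/mol, which counts as about the same. The remaining functional yields a reaction energy of 81.3 kcal/mol in electronic energy between the minima at the two ends of the path at ωB97M-V/def2-TZVP//B3LYP-D3(BJ)/def2-SVP in the gas phase, and going from B3LYP-D3(BJ)/def2-SVP to ωB97M-V/def2-TZVP//B3LYP-D3(BJ)/def2-SVP, in electronic energy in the gas phase, moves the barrier, counted from the minimum at the reactant end of the path, by 0.7 kcal/mol, which counts as about the same. Set side by side, on the geometries optimised at B3LYP-D3(BJ)/def2-SVP, the saddle point's and those of the minima on both sides, the barrier in electronic energy above the minimum at the reactant end of the path in the gas phase comes to 117.0 kcal/mol at B3LYP/def2-SVP, 118.4 kcal/mol at M06-2X/def2-TZVP, 118.2 kcal/mol at ωB97M-V/def2-TZVP and 117.5 kcal/mol at B3LYP-D3(BJ)/def2-SVP.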